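`C[Si](C)(C)[N:7]=[N+:2]=[N-:1].[CH:8]#[CH:4]`

A trimethylsilyl group sits on nitrogen N7, one end of the azide chain, and a single hydrogen sits on each of the two alkyne carbons, C8 and C4: `C[Si](C)(C)[N:7]=[N+:2]=[N-:1].[CH:8]#[CH:4]>>C[Si](C)(C)[n:7]1[n:2][n:1][cH:4][cH:8]1`. The step drawn here, read from left to right, is a 1,3-dipolar cycloaddition of an azide to an alkyne. The azide `C[Si](C)(C)[N:7]=[N+:2]=[N-:1]` carries three methyl groups on its silicon atom, and that silicon is bonded directly to N7. The chain runs N7, N2, N1, with a double bond drawn between each neighbouring pair, a formal positive charge on the central atom N2 and a formal negative charge on the far end, N1, which bears no substituent. The second molecule, acetylene `[CH:8]#[CH:4]`, consists of C8 and C4 joined by a triple bond, with nothing on either carbon beyond its hydrogen. Neither reactant holds a ring. Both ends of the azide chain take part: N7, the silylated end, is the atom that meets C8, and N1, the bare end, is the atom that meets C4. The new bonds are N7-C8 and N1-C4: two bonds form, and no bond breaks. The central atom N2 acquires no new partner. The product `C[Si](C)(C)[n:7]1[cH:8][cH:4][n:1][n:2]1` holds one new five-membered ring of three nitrogen atoms and two carbon atoms, closed by these two bonds. In it N7 bears the trimethylsilyl group, C8 and C4 each bear one hydrogen, and N1 and N2 bear no substituent; the formal charges of the azide are gone. Barriers from the separated molecules, in electronic energy, in the gas phase, on geometries optimised at B3LYP-D3(BJ)/def2-SVP. 20.6 kcal/mol at B3LYP/def2-SVP, 16.0 kcal/mol at B3LYP-D3(BJ)/def2-SVP: this step's barrier moves by -4.6 kcal/mol between the two. That move has a median of -6.6 kcal/mol in its class (125 steps computed alike) and runs from -8.0 kcal/mol to -5.2 kcal/mol in eight of ten: this step lies over the upper end of that span. A next step of this class computed alike: its barrier at B3LYP/def2-SVP plus the class's median, give or take 1.4 kcal/mol, is what to expect at B3LYP-D3(BJ)/def2-SVP: it held in eight of ten or more of these steps. Tried on this step: 14.0 kcal/mol expected, 16.0 kcal/mol found at B3LYP-D3(BJ)/def2-SVP: off by 2.0 kcal/mol, outside the allowance.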